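What exactly do you mean by "the barrier" of this step, when several numbers can be quoted for one saddle point?

Let us start from the drawing: `CC[C:5](=[O:6])[CH-:7][N+:2]#[C:8]C(F)(F)F>>CC[c:5]1[o:6][c:8](C(F)(F)F)[n:2][cH:7]1`. C8 carries the trifluoromethyl group and stands in a triple bond to N2, which bears a formal plus charge. On the other side of N2 sits C7, with one hydrogen and a formal minus charge. C7 is joined to C5, which carries the ethyl group and a double bond to O6. C8-O6 forms. The product ring has five members.

The step drawn here, read from left to right, is a ring closure of a C-acyl nitrile ylide to an oxazole.

So how high is the saddle point between these two structures? Does that height move with the kind of energy? And from which point do we count it? We need a convention before any value. The setting, unless another is named: electronic energy, ωB97M-V/def2-TZVP//B3LYP-D3(BJ)/def2-SVP, the gas phase, with a barrier measured from the reactant at its lowest located minimum.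

In the calculation, the step has a 3.9 kcal/mol barrier in electronic energy above the reactant at its lowest located minimum at ωB97M-V/def2-TZVP//B3LYP-D3(BJ)/def2-SVP in the gas phase. Now we go through the kinds of energy one at a time. Zero-point energy comes next, and the count stands at a 3.7 kcal/mol barrier in electronic energy with zero-point energy above the reactant at its lowest located minimum at ωB97M-V/def2-TZVP//B3LYP-D3(BJ)/def2-SVP in the gas phase. For enthalpy, the entry is a 3.2 kcal/mol barrier in enthalpy above the reactant at its lowest located minimum at ωB97M-V/def2-TZVP//B3LYP-D3(BJ)/def2-SVP in the gas phase.

The free energy of activation is the difference in Gibbs free energy between the transition state and the reactant. With harmonic modes, the computed value is a 4.5 kcal/mol barrier in free energy (harmonic, 1 atm) above the reactant at its lowest located minimum at ωB97M-V/def2-TZVP//B3LYP-D3(BJ)/def2-SVP in the gas phase. Treating the low modes differently gives a 4.3 kcal/mol barrier in free energy (low modes after Grimme, 1 atm) above the reactant at its lowest located minimum at ωB97M-V/def2-TZVP//B3LYP-D3(BJ)/def2-SVP in the gas phase. The standard state is the remaining choice, and it appears in a 4.5 kcal/mol barrier in free energy (harmonic, 1 M) above the reactant at its lowest located minimum at ωB97M-V/def2-TZVP//B3LYP-D3(BJ)/def2-SVP in the gas phase and in a 4.3 kcal/mol barrier in free energy (low modes after Grimme, 1 M) above the reactant at its lowest located minimum at ωB97M-V/def2-TZVP//B3LYP-D3(BJ)/def2-SVP in the gas phase.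

Now to your other point, the start of the count. Every value so far begins at the reference named in the convention. Back in electronic energy, the minimum at the reactant end of the path is a starting point of its own, and from there the step has a 3.4 kcal/mol barrier in electronic energy above the minimum at the reactant end of the path at ωB97M-V/def2-TZVP//B3LYP-D3(BJ)/def2-SVP in the gas phase.

Where does the step lead? The step shows a reaction energy that comes to -42.3 kcal/mol in electronic energy between the minima at the two ends of the path at B3LYP-D3(BJ)/def2-SVP in the gas phase. It also shows a reaction energy that comes to -49.7 kcal/mol in electronic energy between the minima at the two ends of the path at ωB97M-V/def2-TZVP//B3LYP-D3(BJ)/def2-SVP in the gas phase.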